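What changes between the two sides of this step, and where does the step stand in its class?

On the left, `COc1ccc([C:6]#[N+:9][CH2-:5])cc1` bears a para-methoxyphenyl group on C6 and two hydrogens on C5, and `FC(F)C[C:1]#[CH:3]` bears a hydrogen on C3 and, on C1, a methylene group joined to a difluoromethyl group. On the right stands `COc1ccc([C:6]2=[N:9][CH2:5][C:1](CC(F)F)=[CH:3]2)cc1`. As drawn, from left to right, this step is a 1,3-dipolar cycloaddition of a nitrile ylide to an alkyne.

The ylide is drawn as a chain of three heavy atoms: a carbon-nitrogen triple bond runs from C6 to N9, and C5-N9 is drawn as a single bond. N9 carries the formal positive charge and C5 the formal negative charge. The alkyne is terminal, with its triple bond at C3-C1 and with C3 as its end carbon.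

Two bonds form. The new bond C6-C3 joins the carbon bearing the para-methoxyphenyl group to the alkyne carbon bearing hydrogen. The new bond C5-C1 joins the methylene carbon to the alkyne carbon bearing the side chain. The product holds a five-membered ring made of C6, N9, C5, C1 and C3, in which C3 lies between the two ring carbons that bear substituents. No bond is gone altogether on the product side. In the ring, C3-C1 is drawn as a double bond, and the carbon-nitrogen triple bond of the ylide appears as a carbon-nitrogen double bond. The product carries no formal charges.

A reaction energy is the difference between the separate, relaxed molecules of the two sides; both levels are run on one set of geometries, from B3LYP-D3(BJ)/def2-SVP; the energies are electronic, in the gas phase. This step's reaction energy reads -94.3 kcal/mol at B3LYP-D3(BJ)/def2-SVP and -87.9 kcal/mol at B3LYP-D3(BJ)/def2-TZVP; the shift is +6.4 kcal/mol. Within the class, over 296 counted steps, the shift has its median at +5.6 kcal/mol; +5.1 kcal/mol to +6.4 kcal/mol holds eight of ten; among those counted, this step lies at the upper end of that span. Given a further step of the class, the reaction energy at B3LYP-D3(BJ)/def2-TZVP is estimated as the one at B3LYP-D3(BJ)/def2-SVP plus 5.6 kcal/mol, usually to within 0.8 kcal/mol, as far as that span reaches from the median; the margin is on the shift between the two levels alone, not on how accurate either level is. Worked on this step, -94.3 kcal/mol plus 5.6 kcal/mol makes -88.7 kcal/mol; the value computed at B3LYP-D3(BJ)/def2-TZVP is -87.9 kcal/mol; 0.8 kcal/mol apart, inside the margin.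

How often such an estimate holds was counted on some computed cases of the class; for further cases it may hold less often.

On the same geometries the more reliable ωB97M-V/def2-TZVP gives this step a reaction energy of -96.5 kcal/mol.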